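`Cc1ccc(N=[C:4]=[N:2]C)cc1.C[C:8](=[O:7])[OH:1]`

Two bonds have to form and one has to break: N2-H1 and C4-O7 form and O1-H1 breaks, as we see when we write the step out, `Cc1ccc(N=[C:4]=[N:2]C)cc1.C[C:8](=[O:7])[OH:1]>>Cc1ccc(/N=[C:4](/[NH:2]C)[O:7][C:8](C)=[O:1])cc1`. As drawn, from left to right, this step is an addition of a carboxylic acid to a carbodiimide over a ring of six, giving the O-acylisourea. Partner A is `C[N:2]=[C:4]=Nc1ccc(C)cc1`, which bears N2 and C4, and partner B is `C[C:8](=[O:7])[OH:1]`, which bears O1, H1, O7 and C8.

We look next at what sits on these atoms. C4 is the central carbon, doubly bonded to N2 and to a second nitrogen. N2 carries a methyl group, and the second nitrogen carries the aromatic ring with its own methyl group. In the acid, C8 carries a methyl group and two oxygens: O1, which holds H1, and O7, the carbonyl oxygen. So one oxygen gives up H1 and the other oxygen reaches C4. N2-C4 drops to a single bond, O7-C8 drops to a single bond, and C8-O1 rises to a double bond.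

That leaves us with open questions. Is there an intermediate on the way? Does H1 complete its journey from O1 to N2 ahead of the new bond at C4? We take the first of these now: the path runs in one stage.

For the geometry of the crossing, the calculation finds 1.19 Å for N2-H1 and 2.10 Å for C4-O7 and 1.31 Å for O1-H1 at the transition state. Beside these we write O1-H1 at 1.00 Å at the reactant end of the path, N2-H1 at 1.02 Å at the product end of the path and C4-O7 at 1.40 Å.

How far has each bond come? The bond orders are of Wiberg's kind, in the IAO basis and the charges are IAO charges, at B3LYP-D3(BJ)/def2-SVP. N2-H1 has covered 57% of the way to its product bond order at the transition state; O1-H1 has covered 57% of the way to its product bond order; C4-O7 has covered 24% of the way to its product bond order. As for the sequence, along the path C4-O7 lags behind N2-H1, and along the path O1-H1 and N2-H1 change together. Around C8 we read O7-C8 with a bond order of 1.46 at the transition state and C8-O1 with a bond order of 1.42.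

Where does this structure lie between the two ends of the path? The saddle point is central, and the three forming and breaking bonds have made 46% of their change in bond order on average at the transition state. We also note a synchronicity of 0.77 at the transition state.

Which pair of frontier orbitals lies closer in energy? The gap from the HOMO of partner B to the LUMO of partner A at B3LYP-D3(BJ)/def2-SVP, 7.0 eV, is larger than the gap from the HOMO of partner A to the LUMO of partner B at B3LYP-D3(BJ)/def2-SVP, 6.1 eV.

Now we turn to the energies. The setting, unless another is named: electronic energy, ωB97M-V/def2-TZVP//B3LYP-D3(BJ)/def2-SVP, the gas phase, with a barrier measured from the complex of the two partners. What does it cost to bend each partner into shape? The electronic distortion energy of partner A at B3LYP-D3(BJ)/def2-SVP in the gas phase, 16.1 kcal/mol, is smaller than that of partner B, 36.0 kcal/mol. On the other side of the ledger we write an electronic interaction energy of -50.3 kcal/mol between the two distorted partners at the transition state at B3LYP-D3(BJ)/def2-SVP in the gas phase.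

How high is the barrier? The calculation gives a 17.7 kcal/mol barrier above the complex of the two partners, in electronic energy at ωB97M-V/def2-TZVP//B3LYP-D3(BJ)/def2-SVP in the gas phase.

And where does the step end? We close the board with a -9.4 kcal/mol reaction energy between the minima at the two ends of the path, in electronic energy at ωB97M-V/def2-TZVP//B3LYP-D3(BJ)/def2-SVP in the gas phase.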